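How close can a forecast get to the barrier and the transition state of this step, working from the structures alone?

Good question, and the fairest way in is to begin with what the forecaster could see, and what not. It saw the drawn reaction, `C=C[N:2]=[N+:8]=[N-:1].CC(C)[C:5](C)=[CH2:4]>>C=C[N:2]1[N:8]=[N:1][CH2:4][C@@:5]1(C)C(C)C`, along with the bonds that change, the level and the medium, and it saw no number of the calculation. As drawn, from left to right, this step is a 1,3-dipolar cycloaddition of an azide to an alkene. Partner A is `C=C[N:2]=[N+:8]=[N-:1]`, which bears N1, N2 and N8, and partner B is `[CH2:4]=[C:5](C)C(C)C`, which bears C4 and C5.

Read the drawing with me. Two bonds form, N2-C5 and N1-C4, and the product holds a five-membered ring made of N2, N8, N1, C4 and C5. C4 is a bare methylene end. C5 carries a methyl group and an isopropyl group, and it ends up as a ring carbon with no hydrogen on it. N2 carries the vinyl group, and N1 is the terminal nitrogen of the chain.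

The forecaster reasoned that C4 would be easy to approach and that C5 would be the harder carbon to reach. It thought that N1 would be the freer end of the azide, while the vinyl group should encumber N2, and it mistook N1 for the more nucleophilic end, which in an azide is the substituted nitrogen, here N2. It expected N1-C4 to be the shorter of the two new bonds at the transition state and N2-C5 the longer. The forecaster pictured two bonds partly formed and a ring still open, and it judged that transition state central. The forecaster judged the alkene electronically unactivated, and it reasoned that the substituents at C5 should add to the cost. It also expected the price of bringing two partners together to weigh on the barrier in free energy.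

Now to the calculation. The path runs in one stage. The optimised structure has an N1-C4 distance of 2.10 Å at the transition state, and the forecast of 2.12 Å for N1-C4 turned out 0.02 Å too long, which counts as a hit. The other new bond appears in the same structure, with an N2-C5 distance of 2.23 Å. The forecast of 2.45 Å for N2-C5 turned out 0.22 Å too long. For scale, the product ring has an N2-C5 distance of 1.48 Å at the product end of the path and an N1-C4 distance of 1.48 Å.

To ask how far each bond has come, we need one convention: the charges are IAO charges and the bond orders are of Wiberg's kind, in the IAO basis, at B3LYP-D3(BJ)/def2-SVP. The two forming bonds carry a bond order of 0.27 for N2-C5 at the transition state and a bond order of 0.39 for N1-C4. Inside the two partners, the structure holds a bond order of 1.52 for C5-C4, a bond order of 1.38 for N2-N8 and a bond order of 2.08 for N8-N1. N2-C5 has made 28% of its change in bond order, and N1-C4 has made 39% of its change in bond order. On average the two forming bonds stand at 33% of their change in bond order. The blind forecast that the transition state would be central does not hold: the transition state is early.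

Which way has charge moved by then? Partner B has given up 0.13 e of charge at the transition state, and partner A has taken up 0.13 e of charge at the transition state. The frontier orbitals stand beside that count. Partner B has the HOMO of partner B at -6.7 eV at B3LYP-D3(BJ)/def2-SVP, and partner A has the LUMO of partner A at -1.1 eV at B3LYP-D3(BJ)/def2-SVP. The gap from the HOMO of partner B to the LUMO of partner A at B3LYP-D3(BJ)/def2-SVP, 5.6 eV, is smaller than the gap from the HOMO of partner A to the LUMO of partner B at B3LYP-D3(BJ)/def2-SVP, 7.1 eV.

That leaves the energies, and here a convention comes in: unless something else is named, barriers are counted from the complex of the two partners and given in free energy (harmonic, 1 atm), in the gas phase, at ωB97M-V/def2-TZVP//B3LYP-D3(BJ)/def2-SVP. Over the whole path the calculation has a reaction energy of -20.0 kcal/mol at ωB97M-V/def2-TZVP//B3LYP-D3(BJ)/def2-SVP in the gas phase, in free energy (harmonic, 1 atm), between the minima at the two ends of the path. An electronic account of the climb sets distortion against interaction, and the 22.1 kcal/mol of electronic energy to distort partner A, the 7.8 kcal/mol of electronic energy to distort partner B and the electronic interaction energy of -17.5 kcal/mol between them add up to the barrier of 12.4 kcal/mol in electronic energy above the separated molecules at B3LYP-D3(BJ)/def2-SVP in the gas phase. The calculation closes the account with a 26.8 kcal/mol barrier at ωB97M-V/def2-TZVP//B3LYP-D3(BJ)/def2-SVP in the gas phase, in free energy (harmonic, 1 atm), above the complex of the two partners. The blind forecast of 30.0 kcal/mol for the barrier in free energy (harmonic, 1 atm) above the complex of the two partners at ωB97M-V/def2-TZVP//B3LYP-D3(BJ)/def2-SVP in the gas phase turned out 3.2 kcal/mol too high.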